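`N#C/[CH:1]=[CH:6]/[CH:4]=[CH2:7].O=[N+]([O-])[CH:3]=[CH2:2]>>N#C[C@@H:1]1[CH:6]=[CH:4][CH2:7][C@@H:3]([N+](=O)[O-])[CH2:2]1`

`C/[CH:1]=[CH:6]/[CH:4]=[CH2:7].O=[N+]([O-])[CH:3]=[CH2:2]>>C[C@H:1]1[CH:6]=[CH:4][CH2:7][C@H:3]([N+](=O)[O-])[CH2:2]1`

As drawn, from left to right, either reaction is a Diels-Alder reaction.

Both reactions use the same dienophile, nitroethene, whose nitro group stands on C3 and whose methylene end is C2. Each diene has a chain of four carbons, C1, C6, C4 and C7, with its double bonds between C1 and C6 and between C4 and C7; C7 is a methylene end. No bond breaks in either reaction; two new carbon-carbon bonds form, C7-C3 and C1-C2. C3-C2, C7-C4 and C6-C1 each drop to a single bond, and C4-C6 rises to a double bond. The one group that is changed sits on C1: the cyano member carries a cyano group there, the methyl member a methyl group. C1 is itself a reacting atom, one end of the new bond to C2, and the group is attached directly to it. Each product is a cyclohexene, its six-membered ring running C1, C6, C4, C7, C3, C2 and its one double bond lying between C4 and C6. The ring keeps the changed group on C1 and the nitro group on C3, with the methylene carbon C2 between them.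

The numbers compared are electronic energies in the gas phase; the two barriers have one kind of zero: the separated molecules; no structure is optimised anew for either level: the geometries are those of B3LYP-D3(BJ)/def2-SVP; at 1.0 kcal/mol or less a gap counts as too close to call.

At B3LYP-D3(BJ)/def2-SVP, the cyano member has a barrier of 11.0 kcal/mol and the methyl member one of 8.8 kcal/mol; between the two lies a gap of 2.2 kcal/mol, the methyl member being the lower.

For the cyano member the barrier at ωB97M-V/def2-TZVP is 17.4 kcal/mol, for the methyl member it is 15.6 kcal/mol; between the two lies a gap of 1.8 kcal/mol, the methyl member being the lower.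

Going from B3LYP-D3(BJ)/def2-SVP to ωB97M-V/def2-TZVP, the barrier of the cyano member moves by +6.4 kcal/mol, that of the methyl member by +6.8 kcal/mol; the gap between the two, counted as the methyl member's barrier less the cyano member's, changes from -2.2 kcal/mol to -1.8 kcal/mol, by 0.4 kcal/mol.

Among 3,504 counted pairs that 3,747 reactions of the class form, 6.8 kcal/mol is the median size of a barrier's move and 0.4 kcal/mol that of a gap's; eight of ten gaps move by 0.8 kcal/mol or less; the order that is called at B3LYP-D3(BJ)/def2-SVP, in 2,050 pairs, stands at ωB97M-V/def2-TZVP in 1,708, is turned round in 3 and is too close to call in 339; this pair is among those counted.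

Where a further pair of the class comes in, carry the gap over from B3LYP-D3(BJ)/def2-SVP to ωB97M-V/def2-TZVP unchanged and allow 0.8 kcal/mol, which covers eight cases of ten; the barriers themselves move at least twice as far: 6.8 kcal/mol in the median against 0.4 kcal/mol; what is counted is how the change of level carries through a pair, not the error of either level.

This pair's gap moves by 0.4 kcal/mol, within the 0.8 kcal/mol that eight of ten keep; the methyl member has the lower barrier at B3LYP-D3(BJ)/def2-SVP and at ωB97M-V/def2-TZVP alike: the order holds.

How often such an estimate holds was counted on some computed cases of the class; for further cases it may hold less often.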